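Which bonds change in the step `C/[N:3]=[C:2](C)/[CH:9]=[C:7](/C)[O:5][C:6](=O)CC#N>>C[N:3](/[C:2](C)=[CH:9]\[C:7](C)=[O:5])[C:6](=O)CC#N`, and where does this step stand within its class? The bond N3-C6 has to form and the bond O5-C6 has to break. As drawn, from left to right, this step is a 1,5-shift of an acyl group from oxygen to nitrogen.

The reactant is an open chain with an imine at one end and an enol ester at the other. N3 carries a methyl group and is double-bonded to C2. C2 carries a methyl group and is singly bonded to C9, which bears one hydrogen and is double-bonded to C7. C7 carries a methyl group and O5, the ester oxygen joined to C6. C6 is the carbonyl carbon of a cyanoacetyl group: besides its carbonyl oxygen it bears a methylene carbon, and that carbon carries the cyano group. The product is also an open chain, with an amide at N3 and a methyl ketone at C7. N3 has three carbon partners: its methyl group, C2 and C6. N3-C2 drops to a single bond and C2-C9 rises to a double bond. C9-C7 drops to a single bond and C7-O5 rises to a double bond, with O5 as the ketone oxygen.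

Both levels are run on one set of geometries, from B3LYP-D3(BJ)/def2-SVP; all energies are electronic energies in the gas phase; each reaction energy is taken between the reactant and the product, each at its lowest located minimum. This step's reaction energy reads -13.5 kcal/mol at B3LYP-D3(BJ)/def2-SVP and -12.3 kcal/mol at ωB97M-V/def2-TZVP, a shift of +1.2 kcal/mol. Within the class, over 156 counted steps, the median shift is +2.6 kcal/mol, with eight of ten between +0.7 kcal/mol and +3.4 kcal/mol; among those counted, this step lies inside that span. For a further step in this class, add 2.6 kcal/mol to the value at B3LYP-D3(BJ)/def2-SVP, and the result estimates its reaction energy at ωB97M-V/def2-TZVP, give or take 1.9 kcal/mol (how far the span above reaches from its median); the margin is on the shift between the two levels alone, not on how accurate either level is. This step by the rule: -13.5 kcal/mol plus 2.6 kcal/mol comes to -10.9 kcal/mol; the value computed at ωB97M-V/def2-TZVP is -12.3 kcal/mol, a gap of 1.4 kcal/mol, inside the margin.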